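Question: which bonds change in the step `c1ccc(C[C:7]2=[CH:2][CH:8]=[CH:4][C@@H:9]2[SiH3:3])cc1>>c1ccc(C[C@:7]2([SiH3:3])[CH:9]=[CH:4][CH:8]=[CH:2]2)cc1`, and what barrier does the calculation give for it?

In the reactant, C9 bears the silyl group, whose silicon is Si3, and one hydrogen. The ring carbon C7, bonded directly to C9, bears the benzyl group, a methylene linked to a phenyl ring, and carries no hydrogen. The ring carbons C2, C8 and C4 each bear one hydrogen, and Si3 bears three.

As drawn, from left to right, this step is a [1,5]-sigmatropic shift of a silyl group around a cyclopentadiene ring.

The reactant holds a five-membered carbon ring with two double bonds. Its atoms run C7, C2, C8, C4, C9 and back to C7. The double bonds as drawn are C7-C2 and C8-C4, and C9 is the saturated ring carbon. At the silicon, Si3-C9 breaks and Si3-C7 forms, and the three hydrogens on Si3 stay in place. Within the ring, C7-C2 drops to a single bond and C8-C4 drops to a single bond. C9-C4 rises to a double bond, and C2-C8 rises to a double bond. The methylene and the phenyl ring of the benzyl group stay as drawn, with the methylene still attached to C7. What is new in the product is the saturated ring carbon C7, which bears the silyl group and the benzyl group on the same atom, and the double-bonded C9, which now bears one hydrogen as its only substituent.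

Electronic energies in the gas phase, barriers from the reactant at its lowest located minimum; both levels on geometries from B3LYP-D3(BJ)/def2-SVP. 17.3 kcal/mol at B3LYP/def2-SVP, 15.7 kcal/mol at B3LYP-D3(BJ)/def2-SVP: this step's barrier moves by -1.6 kcal/mol between the two. Among the 212 steps of its class computed alike the median move is -0.4 kcal/mol; between -1.1 kcal/mol and +0.4 kcal/mol lie eight of ten: this step lies under the lower end of that span. A small median move, -0.4 kcal/mol: on a next step of this class computed alike allow for 0.8 kcal/mol around the barrier at B3LYP/def2-SVP with the median added: so near the sum came to the barrier at B3LYP-D3(BJ)/def2-SVP in eight of ten or more of these steps. On this step itself 17.3 kcal/mol with the median added gives 16.9 kcal/mol, 1.2 kcal/mol from the 15.7 kcal/mol at B3LYP-D3(BJ)/def2-SVP: outside that allowance.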